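`CN(C)[C:2](=[CH2:7])[CH2:3][O:4][CH-:9][c:1]1ccccc1`

The carbon C9 in `CN(C)[C:2](=[CH2:7])[CH2:3][O:4][CH-:9][c:1]1ccccc1` carries the formal negative charge, and it is bonded to the oxygen O4 and to the phenyl ring through the ring carbon C1. O4 is also bonded to the methylene carbon C3. C3 is joined to C2, which holds the dimethylamino group and a double bond to the methylene end C7. The chain of reacting atoms thus runs C9, O4, C3, C2, C7.

In the product `[CH2:3]=[C:2]([CH2:7][C@H:9]([O-:4])[c:1]1ccccc1)N(C)C` the negative charge stands on O4. C7-C9 is a new bond and C3-O4 is lost. C2-C3 rises to a double bond, and C7-C2 drops to a single bond.

The step drawn here, read from left to right, is a [2,3]-Wittig rearrangement.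

One saddle point connects these two structures, yet several numbers can be quoted as its barrier. How high is it in bare electronic energy? What becomes of that figure as thermal terms are added? How far does it move when the geometries stay fixed and the method of the energy changes? And what does a continuum medium do to it?

The level is ωB97M-V/def2-TZVP//B3LYP-D3(BJ)/def2-SVP in the gas phase and the energies are given in electronic energy, unless something else is named; a barrier is counted from the reactant at its lowest located minimum. For this saddle point the calculation finds a 15.3 kcal/mol barrier in electronic energy above the reactant at its lowest located minimum at ωB97M-V/def2-TZVP//B3LYP-D3(BJ)/def2-SVP in the gas phase.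

Zero-point energy is the next term to include, and with it the step has a 13.9 kcal/mol barrier in electronic energy with zero-point energy above the reactant at its lowest located minimum at ωB97M-V/def2-TZVP//B3LYP-D3(BJ)/def2-SVP in the gas phase. Enthalpy comes next, as a 13.6 kcal/mol barrier in enthalpy above the reactant at its lowest located minimum at ωB97M-V/def2-TZVP//B3LYP-D3(BJ)/def2-SVP in the gas phase. The free energy appears as a 14.1 kcal/mol barrier in free energy (harmonic, 1 atm) above the reactant at its lowest located minimum at ωB97M-V/def2-TZVP//B3LYP-D3(BJ)/def2-SVP in the gas phase. Treating the low modes separately leads to a 14.2 kcal/mol barrier in free energy (low modes after Grimme, 1 atm) above the reactant at its lowest located minimum at ωB97M-V/def2-TZVP//B3LYP-D3(BJ)/def2-SVP in the gas phase.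

The standard state of a free energy for a dissolved species is the reference concentration at which that species is taken, in place of a reference pressure for a gas. With that reference, the harmonic treatment leads to a 14.1 kcal/mol barrier in free energy (harmonic, 1 M) above the reactant at its lowest located minimum at ωB97M-V/def2-TZVP//B3LYP-D3(BJ)/def2-SVP in the gas phase. The low-mode treatment leads to a 14.2 kcal/mol barrier in free energy (low modes after Grimme, 1 M) above the reactant at its lowest located minimum at ωB97M-V/def2-TZVP//B3LYP-D3(BJ)/def2-SVP in the gas phase.

The same corrections can also be read as shifts on the level of the geometry itself. For the zero-point term, going from electronic energy to electronic energy with zero-point energy at B3LYP-D3(BJ)/def2-SVP in the gas phase lowers the barrier, counted from the reactant at its lowest located minimum, by 1.4 kcal/mol. For enthalpy, going from electronic energy to enthalpy at B3LYP-D3(BJ)/def2-SVP in the gas phase lowers the barrier, counted from the reactant at its lowest located minimum, by 1.7 kcal/mol. For the free energy with its low modes and concentration reference, going from electronic energy to free energy (low modes after Grimme, 1 M) at B3LYP-D3(BJ)/def2-SVP in the gas phase lowers the barrier, counted from the reactant at its lowest located minimum, by 1.1 kcal/mol.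

Now the geometries stay fixed and the method of the energy alone changes. The barrier in electronic energy above the reactant at its lowest located minimum in the gas phase, always with the saddle point and the minima on both sides as optimised at B3LYP-D3(BJ)/def2-SVP, comes to 9.1 kcal/mol at B3LYP-D3(BJ)/def2-SVP, 13.7 kcal/mol at M06-2X/6-311+G(d,p), 13.8 kcal/mol at ωB97X-D/6-311+G(d,p), 15.5 kcal/mol at ωB97X-D/def2-SVP and 15.3 kcal/mol at ωB97M-V/def2-TZVP. Each of these can be set against the geometry's own level. To begin with, going from B3LYP-D3(BJ)/def2-SVP to M06-2X/6-311+G(d,p)//B3LYP-D3(BJ)/def2-SVP, in electronic energy in the gas phase, raises the barrier, counted from the reactant at its lowest located minimum, by 4.7 kcal/mol. Next, going from B3LYP-D3(BJ)/def2-SVP to ωB97X-D/6-311+G(d,p)//B3LYP-D3(BJ)/def2-SVP, in electronic energy in the gas phase, raises the barrier, counted from the reactant at its lowest located minimum, by 4.7 kcal/mol. And going from B3LYP-D3(BJ)/def2-SVP to ωB97X-D/def2-SVP//B3LYP-D3(BJ)/def2-SVP, in electronic energy in the gas phase, raises the barrier, counted from the reactant at its lowest located minimum, by 6.4 kcal/mol.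

Last, the surroundings of the molecule change to a continuum. For the first medium, going from the gas phase to a conductor-like polarizable continuum model of toluene at B3LYP-D3(BJ)/def2-SVP, in electronic energy, raises the barrier, counted from the reactant at its lowest located minimum, by 1.5 kcal/mol, and going from the gas phase to the SMD (solvation model based on density) continuum model of toluene at B3LYP-D3(BJ)/def2-SVP, in electronic energy, raises the barrier, counted from the reactant at its lowest located minimum, by 1.9 kcal/mol. For the second medium, going from the gas phase to a conductor-like polarizable continuum model of acetonitrile at B3LYP-D3(BJ)/def2-SVP, in electronic energy, raises the barrier, counted from the reactant at its lowest located minimum, by 2.4 kcal/mol, and going from the gas phase to the SMD (solvation model based on density) continuum model of acetonitrile at B3LYP-D3(BJ)/def2-SVP, in electronic energy, raises the barrier, counted from the reactant at its lowest located minimum, by 3.3 kcal/mol.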